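What happens to the formyl group on this ring, and how high is the barrier?

Let us start with the drawing: `C[C@@:9]1([CH:6]=O)[CH:5]=[CH:1][CH:3]=[C:2]1Cl>>C[C:9]1=[C:2](Cl)[CH:3]=[CH:1][C@H:5]1[CH:6]=O`. In the reactant, C9 is a ring carbon that carries a methyl group and the formyl group, whose carbon is C6. On one side, C9 is joined to C5, which bears a hydrogen and is double-bonded to C1. On the other side, C9 is joined to C2, which bears the chlorine and is double-bonded to C3. The ring has five carbons on both sides of the arrow. Comparing the two sides, C6-C9 breaks and C6-C5 forms. C9-C2 and C1-C3 each rise to a double bond, while C5-C1 and C3-C2 each drop to a single bond.

As drawn, from left to right, this step is a [1,5]-sigmatropic shift of an acyl group around a cyclopentadiene ring.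

Before any numbers, consider what a forecaster made of these structures. The forecaster reasoned that the carbonyl carbon would offer a low-lying empty pi orbital to the ring while the old bond was stretched. That interaction should stabilise the transition state. The forecaster judged the height of the barrier on that ground. The forecaster also reasoned that the step should release energy because the methyl group and the chlorine would both end up on double-bond carbons. A step of that kind should have an early transition state, with the new contact still long. The two bond changes were expected to move as one event, in a single stage and with no separable order.

Now to the path itself. What follows is electronic energy at B3LYP-D3(BJ)/def2-SVP in the gas phase wherever nothing else is named, with each barrier counted from the minimum at the reactant end of the path. Charges are IAO charges and bond orders are Wiberg bond orders in the IAO basis.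

Take C6 and its two partners, C5 and C9: 2% into the stretch of the path in which the bonds change, the electronic energy at B3LYP-D3(BJ)/def2-SVP in the gas phase stands at 3.0 kcal/mol above the minimum at the reactant end of the path; C6-C5 is 2.24 Å long (bond order 0.09), C6-C9 is 1.58 Å long (0.85).

Where does the transition state lie? The transition state lies at 42% of the stretch of the path in which the bonds change.

How far have the two bonds come at that point? The blind forecast that the transition state would be early does not hold: the two forming and breaking bonds have made 49% of their change in bond order at the transition state, on average: by that measure (under 40% early, over 60% late) it is central; where it lies on the way, in per cent of the stretch, is another measure.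

Do C6-C9 and C6-C5 change one after the other? The blind forecast that the two bonds would change together along the path holds: along the path C6-C9 and C6-C5 change together. The forecast that the path would run in one stage holds: along the path the bonds change in one stage.

How high is this transition state? The climb comes out as a barrier of 14.9 kcal/mol in electronic energy above the minimum at the reactant end of the path at ωB97M-V/def2-TZVP//B3LYP-D3(BJ)/def2-SVP in the gas phase, beside a barrier of 14.0 kcal/mol in electronic energy above the minimum at the reactant end of the path at B3LYP-D3(BJ)/def2-SVP in the gas phase. The blind forecast of 20.0 kcal/mol for the barrier in electronic energy above the minimum at the reactant end of the path at B3LYP-D3(BJ)/def2-SVP in the gas phase came out 6.0 kcal/mol too high.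

Then C5 and C9 are the atoms to watch once more: 75% into the stretch of the path in which the bonds change, the electronic energy at B3LYP-D3(BJ)/def2-SVP in the gas phase stands at 3.6 kcal/mol above the minimum at the reactant end of the path; C6-C5 is 1.58 Å long (bond order 0.86), C6-C9 is 2.20 Å long (0.11).

At 75% of that stretch the path is not yet at its end: the energy there lies 5.0 kcal/mol above the minimum at the product end of the path. For the whole step the calculation gives a reaction energy of -1.4 kcal/mol in electronic energy between the minima at the two ends of the path at B3LYP-D3(BJ)/def2-SVP in the gas phase.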